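A: First thought on seeing this: `Oc1c(ccc(c1)/[CH:1]=[CH:8]/C(=O)NNC(COc1cccc2cccnc21)=O)O.[cH:9]1[cH:4]o[cH:6][cH:7]1>>O=C([C@@H:8]1[C@H:1]([C@@H:4]2[CH:9]=[CH:7][C@H:6]1O2)c1cc(c(O)cc1)O)NNC(COc1cccc2c1nccc2)=O`.

A: The forecaster thought the furan would be a poor diene because the reaction would destroy the stabilisation of its ring.

B: What did it have to work from?

A: The forecaster was shown the structures, the changing bonds, the method and what was asked, but no number.

B: Which bonds are new in the product?

A: C1-C4 and C8-C6 are the two new bonds, and the furan oxygen bridges C4 and C6.

A: This is a Diels-Alder reaction.

B: How did the forecaster judge the alkene as a partner?

A: The forecaster judged the alkene only moderately activated. It reasoned that the acyl hydrazide carbonyl would be a weaker acceptor than an ester or ketone because nitrogen would donate into it. It reasoned that the electron-rich catechol ring on C1 would further reduce the electrophilicity of the alkene. The forecaster expected the aryl group to add pressure at C1. The forecaster concluded that all of this should raise the barrier.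

B: Did it expect anything to offset that?

A: The forecaster thought contact between the furan and the large substrate in the gas phase would offset part of it.

B: And the geometry of the transition state?

A: The forecaster reasoned that the carbonyl would polarise the alkene and make C1 the electrophilic end, which would favour earlier bond formation at C1-C4. It thought the neighbouring carbonyl would also stabilise charge building on C8. The forecaster assumed the aryl group would hinder C1 and blunt the polarisation, so the difference between the two lengths should be small. The forecaster expected C1-C4 to be the shorter of the two forming bonds.

B: How large is the barrier, then?

A: Gas-phase electronic energy is meant, counted from the separate molecules. OrbMol v2 (a neural network potential) yielded coordinates and energies. The potential was built to copy ωB97M-V/def2-TZVPD. Energies and geometries both carry a correction from a small network taught on like steps at the potential's target DFT level. The calculation finds a 17.7 kcal/mol barrier. The blind guess of 23.0 kcal/mol for the barrier ended up 5.3 kcal/mol too high. One initial conformer stands behind the barrier.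

B: And the energy between the two sides?

A: The step comes out with an energy of reaction of -12.1 kcal/mol between the isolated, relaxed molecules of the two sides.

B: What about the bonds themselves?

A: The charges and the Wiberg bond orders stem from GFN2-xTB. The new bonds show a bond order of 0.41 for C1-C4 in the transition state and a bond order of 0.33 for C8-C6. The alkene bond stands at a bond order of 1.38 for C8-C1. Around the furan ring the computed values are a bond order of 1.29 for C4-C9, a bond order of 1.56 for C9-C7 and a bond order of 1.31 for C7-C6.

B: How long are the new bonds in the product?

A: The optimised structure has C1-C4 at 1.56 Å at the end of the path and C8-C6 at 1.57 Å at the end of the path.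

B: And at the saddle point?

A: The optimised geometry shows a C1-C4 distance of 2.05 Å at the transition state. The guess of 2.14 Å for C1-C4 turned out 0.09 Å too long. Its partner comes out with C8-C6 measuring 2.17 Å at the saddle. The guess of 2.24 Å for C8-C6 came out 0.07 Å too long. The carbonyl group on the alkene lies under the diene (endo), and the other approach is not told here.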